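`CC[S@@:5]([CH2:3][CH3:8])=[N:4]C(=O)C(C)C`

A: Start with what is drawn. S5 carries two ethyl groups and is doubly bonded to N4, and N4 carries an acyl group, a carbonyl with an isopropyl group on its far side. One ethyl group is the reacting one: C3 sits on S5, and C8, its methyl end, carries H8. The step is drawn as `CC[S@@:5]([CH2:3][CH3:8])=[N:4]C(=O)C(C)C>>[CH2:8]=[CH2:3].CC[S:5][NH:4]C(=O)C(C)C`. C3 and C8 leave as ethene, while S5 keeps the other ethyl group and a single bond to N4, which now carries the former H8.

B: So H8-N4 forms, while H8-C8 and C3-S5 break.

A: The step drawn here, read from left to right, is a syn elimination of a sulfilimine over five centres, the nitrogen taking the beta hydrogen, giving an alkene and a sulfenamide.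

B: From the structures one would expect N4 to serve as an internal base, taking H8 from C8 as C3-S5 lengthens and breaks.

A: The forecaster argued that the acyl group on N4 would lower the basicity of the nitrogen and raise the barrier. The forecaster thought that N4 would still be a competent base, and it judged the barrier from that balance.

B: The forecaster reasoned that the hydrogen transfer would lead. It expected H8-C8 to change before H8-N4, with H8-C8 largely broken at a point where H8-N4 should still be forming. The forecaster judged that the transition state would be central, with H8 partly transferred. The forecaster assumed that the whole change would run in one stage.

A: For the calculation that follows, here the level is B3LYP-D3(BJ)/def2-SVP in the gas phase, energies are told in electronic energy and a barrier is measured from the minimum at the reactant end of the path, save where something else is named. Throughout, the charges are IAO charges and the bond orders are of Wiberg's kind, in the IAO basis.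

B: Where do H8-N4, H8-C8 and C3-S5 stand on the climb?

A: 50% into the stretch of the path in which the bonds change, the electronic energy at B3LYP-D3(BJ)/def2-SVP in the gas phase stands at 22.5 kcal/mol above the minimum at the reactant end of the path; H8-N4 is 1.56 Å long (bond order 0.23), H8-C8 is 1.19 Å long (0.68), C3-S5 is 2.32 Å long (0.59).

B: Where does the transition state lie?

A: The transition state lies at 55% of the stretch of the path in which the bonds change. As for its character, the blind forecast that the transition state would be central holds: judged by how far the bond changes have come at the transition state, 45% on average (under 40% early, over 60% late), the transition state is central; the per cent of the stretch says where it lies on the way, which is another measure.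

B: How high is the barrier?

A: The calculation gives a 34.0 kcal/mol barrier above the minimum at the reactant end of the path, in electronic energy at ωB97M-V/def2-TZVP//B3LYP-D3(BJ)/def2-SVP in the gas phase. Along the path itself the climb comes out as a 23.5 kcal/mol barrier above the minimum at the reactant end of the path, in electronic energy at B3LYP-D3(BJ)/def2-SVP in the gas phase. The blind forecast of 28.0 kcal/mol for the barrier in electronic energy above the minimum at the reactant end of the path at B3LYP-D3(BJ)/def2-SVP in the gas phase lies 4.5 kcal/mol over the calculated value.

B: Do the bonds change together or one after the other?

A: The blind forecast that H8-C8 would change before H8-N4 along the path does not hold: along the path H8-C8 and H8-N4 change together. At the saddle point itself, at the transition state, H8-C8 and H8-N4 are about equally far along.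

B: And C3-S5?

A: C3-S5 has made half of its change by 56% of the stretch of the path in which the bonds change.

B: What of the shape of the path?

A: The blind forecast that the path would run in one stage holds: along the path the bonds change in one stage.

B: Now look at H8-N4, H8-C8 and C3-S5 on the far side of the saddle point.

A: 97% into the stretch of the path in which the bonds change, the electronic energy at B3LYP-D3(BJ)/def2-SVP in the gas phase stands at 0.9 kcal/mol above the minimum at the reactant end of the path; H8-N4 is 1.03 Å long (bond order 0.84), H8-C8 is 1.99 Å long (0.05), C3-S5 is 2.73 Å long (0.09). The point at 97% of that stretch is not the path's end: its energy stands 7.7 kcal/mol above the minimum at the product end of the path. For the step as a whole the calculation gives a reaction energy of -6.8 kcal/mol between the minima at the two ends of the path, in electronic energy at B3LYP-D3(BJ)/def2-SVP in the gas phase.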